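`C1(=CC([C@@H]2[C@H](C1=O)O2)=O)NC(/[CH:4]=[CH:3]/C=C/CC(C)C)=O.[CH:1]1=[CH:2][CH:8]=[CH:5]C1`

Which of the new bonds, C3-C5 or C4-C1, is the shorter at the transition state of the step `C1(=CC([C@@H]2[C@H](C1=O)O2)=O)NC(/[CH:4]=[CH:3]/C=C/CC(C)C)=O.[CH:1]1=[CH:2][CH:8]=[CH:5]C1>>C1C([C@@H]2[C@H](C(=O)C=1NC(=O)[C@@H:4]1[C@@H:1]3[CH:2]=[CH:8][C@H:5]([C@H:3]1/C=C/CC(C)C)C3)O2)=O`? This is a Diels-Alder reaction. In the substrate, C3 and C4 are joined by a double bond. C3 carries a chain with a double bond of its own, capped by an isobutyl group, and C4 carries the carbonyl carbon of an amide. The amide nitrogen sits on a six-membered ring that bears two ketone groups and a fused epoxide. In the cyclopentadiene, C5-C8 and C2-C1 are the double bonds, C8-C2 is the single bond between them, and a methylene group joins C1 and C5. Between the reactants and the product, C3-C5 forms and C4-C1 forms. C3-C4, C5-C8 and C2-C1 each drop to a single bond, and C8-C2 becomes a double bond. In the product, the methylene group bridges C1 and C5. C3 and C4 bear different groups: does that difference show in the new bonds at the transition state? C4-C1 at the transition state, 2.25 Å, is longer than C3-C5, 2.12 Å. For the same bonds, the optimised product structure has a C3-C5 distance of 1.56 Å at the end of the path and C4-C1 at 1.57 Å at the product end of the path. How far has each bond changed at the saddle point? Charges and Wiberg bond orders are from GFN2-xTB. The new bonds appear as C3-C5 with a bond order of 0.37 at the saddle point and C4-C1 with a bond order of 0.29. The double bond of the substrate appears as C3-C4 with a bond order of 1.39. Within the cyclopentadiene, the calculation places C5-C8 with a bond order of 1.43, C8-C2 with a bond order of 1.41 and C2-C1 with a bond order of 1.47. Which partner gives electrons to the other? The cyclopentadiene has given up electron density at the transition state, and the substrate has taken up electron density at the saddle point. How high does the barrier lie, and what energy belongs to the product side? Energies and geometries were taken from OrbMol v2, a neural network potential. The potential imitates ωB97M-V/def2-TZVPD. A small network taught on similar steps at the potential's target DFT level corrected geometries and energies alike. Gas-phase electronic energy is meant, counted from the complex of the two partners. The computation shows a 21.3 kcal/mol barrier. The product side comes out with an energy of reaction of -18.0 kcal/mol, between the path's two minima. Only one starting conformer and arrangement of the partners was followed. The carbonyl group on the alkene lies under the diene (endo), and the other approach is not told here.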